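`O=C(Nc1ccc(Cl)c(F)c1)C(=O)N[O:4][C@H:2]1[CH2:1][CH2:7][CH2:3][N:6]([CH3:8])[CH2:5]1`

A: The ring C3-C7-C1-C2-C5-N6 is what moves in this molecule: `O=C(Nc1ccc(Cl)c(F)c1)C(=O)N[O:4][C@H:2]1[CH2:1][CH2:7][CH2:3][N:6]([CH3:8])[CH2:5]1`.

B: What happens here is a piperidine ring leaving its chair.

A: What sits on that ring?

B: C2 carries O4, and O4 leads through an amide nitrogen to a pair of carbonyls and an aryl ring bearing chlorine and fluorine. N6 carries the methyl carbon C8. C5 lies between C2 and N6, and C1, C7 and C3 complete the ring on the other side.

A: Where do the numbers come from?

B: The calculation used OrbMol v2, a neural network potential.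

A: Which way do O4 and C8 point at the start, and which shapes mark the ends?

B: In the chair, O4 on C2 is axial and C8 on N6 is axial. The two minima are a chair and a twist-boat.

A: Does the ring's pucker change along the path, and how does N6 hold its bonds?

B: At the saddle point the ring's puckering amplitude comes to 0.53 Å; it is 0.53 Å in the chair and 0.73 Å in the twist-boat. In the chair the total of the bond angles around N6 is about 340°, at the saddle point 336°, in the twist-boat about 340°.

A: What does the motion cost?

B: The scale is gas-phase electronic energy, and a barrier counts from the start. The climb takes a barrier of 8.8 kcal/mol. Only one starting conformer was followed.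

A: And from the far side?

B: The twist-boat sits behind a barrier of 3.6 kcal/mol for the way back.

A: Where does the step finish?

B: The step stops short of the other chair, which was not computed.

A: What is the net energy of the step?

B: The end lies 5.2 kcal/mol above the start.

A: What does the calculation stand on?

B: The potential imitates ωB97M-V/def2-TZVPD.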